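`COC(=O)c1ccc([CH2:4][CH2:8][O:6][CH:7]=[O:9])cc1>>COC(=O)c1ccc([CH:4]=[CH2:8])cc1.[O:6]=[CH:7][OH:9]`

`N#CC[CH2:4][CH2:8][O:6][CH:7]=[O:9]>>N#CC[CH:4]=[CH2:8].[O:6]=[CH:7][OH:9]`

The pair shown is made of two reactions of a single class: from left to right as drawn, an ester pyrolysis (syn elimination of an acid from a carboxylic or carbonic ester) each time.

Swap one group and the first reaction becomes the second: the group on C4 is a 4-(methoxycarbonyl)phenyl group in the 4-(methoxycarbonyl)phenyl member and a cyanomethyl group in the cyanomethyl member. The left-hand side of each reaction is one molecule, an ester of formic acid. There, C4 is a methylene carbon that carries H4 and is joined to C8. C8 carries O6, and O6 is joined to the formyl carbon C7, whose carbonyl oxygen is O9. The right-hand side of each reaction is two molecules: an alkene with C4 and C8 as its alkene carbons, and formic acid, made up of O6, C7, O9 and H4.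

The bond changes are the same in both members. H4-O9 forms. H4-C4 breaks, and C8-O6 breaks. C4-C8 rises to a double bond, O6-C7 rises to a double bond, and C7-O9 drops to a single bond.

The changed group sits directly on C4, an atom whose bonds change, on both sides of each reaction. In the 4-(methoxycarbonyl)phenyl member a ring carbon is bonded to C4, and the methoxycarbonyl group is further off, at the ring position opposite that carbon. In the cyanomethyl member a methylene carbon is bonded to C4, and the cyano group is further off, on that methylene carbon.

A reaction energy is, for both members, the difference between the separate, relaxed molecules of the two sides, left-hand side subtracted from right-hand side; lower means more negative or less positive, and a lower member is named only where the two differ by more than 1.0 kcal/mol; gas phase and electronic energy are common to the four reaction energies; at neither level is a structure relaxed again: reactants and products stand as optimised at B3LYP-D3(BJ)/def2-SVP.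

The 4-(methoxycarbonyl)phenyl member has a reaction energy of 17.5 kcal/mol at B3LYP-D3(BJ)/def2-SVP, the cyanomethyl member one of 21.4 kcal/mol; the 4-(methoxycarbonyl)phenyl member's reaction energy is the lower of the two, by 3.9 kcal/mol.

At B3LYP-D3(BJ)/def2-TZVP the 4-(methoxycarbonyl)phenyl member shows a reaction energy of 12.7 kcal/mol, the cyanomethyl member one of 16.5 kcal/mol; the two differ by 3.8 kcal/mol, with the 4-(methoxycarbonyl)phenyl member the lower.

The difference, the cyanomethyl member's reaction energy less the 4-(methoxycarbonyl)phenyl member's, is what a formal exchange would cost or give: the cyanomethyl member's reaction forwards together with the 4-(methoxycarbonyl)phenyl member's backwards.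

The step from B3LYP-D3(BJ)/def2-SVP to B3LYP-D3(BJ)/def2-TZVP changes the reaction energy of the 4-(methoxycarbonyl)phenyl member by -4.8 kcal/mol and that of the cyanomethyl member by -4.9 kcal/mol; the difference between the two changes by 0.1 kcal/mol, from +3.9 kcal/mol to +3.8 kcal/mol.

In this class, where 156 pairs of 168 reactions are counted, by size, reaction energies shift by 5.1 kcal/mol in the median and differences change by 0.4 kcal/mol; eight in ten differences change by no more than 0.8 kcal/mol; ranking is possible at B3LYP-D3(BJ)/def2-SVP for 87 pairs: at B3LYP-D3(BJ)/def2-TZVP the ranking comes out the same in 76, opposite in none, too close to call in 11; this pair is part of that count.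

In the case of one more pair from this class, carry the difference at B3LYP-D3(BJ)/def2-SVP over unchanged; eight times out of ten the difference at B3LYP-D3(BJ)/def2-TZVP lies within 0.8 kcal/mol of that; the ranking is kept in 76 of 87 ranked pairs; single reaction energies are shifted at least twice as much, 5.1 kcal/mol against 0.4 kcal/mol in the median; what is measured is the change of level, not the error of either level.

For this pair the rule is off by 0.1 kcal/mol, a miss within the 0.8 kcal/mol that covers eight pairs in ten; the ranking is the same both times: the 4-(methoxycarbonyl)phenyl member lies lower at B3LYP-D3(BJ)/def2-SVP and at B3LYP-D3(BJ)/def2-TZVP.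

How often such an estimate holds was counted on some computed cases of the class; for further cases it may hold less often.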